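`C1CC1[SiH2:3][CH2:8][C:1]#[N:4]`

Two bonds have to change here: Si3-N4 has to form and Si3-C8 has to break. We write the step out on the board as `C1CC1[SiH2:3][CH2:8][C:1]#[N:4]>>C1CC1[SiH2:3][N:4]=[C:1]=[CH2:8]`.

Let us read the left side slowly. In `[N:4]#[C:1][CH2:8][SiH2:3]C1CC1`, Si3 carries two hydrogens and a cyclopropyl group, and it is bonded to the methylene carbon C8. C8 is bonded to C1, and C1 holds N4 by a triple bond, so the cyano group stands on C8. On the right side, in `[CH2:8]=[C:1]=[N:4][SiH2:3]C1CC1`, Si3 is bonded to N4 and C8 is a terminal methylene carbon. N4 is double-bonded to C1, and C1 is double-bonded to C8. As drawn, C8-C1 rises to a double bond, and C1-N4 drops from a triple bond to a double bond. Si3 keeps its two hydrogens and its cyclopropyl group on both sides. C8 keeps its two hydrogens as well, and C1 keeps its two neighbours, C8 and N4. These three atoms form a chain on both sides, and Si3 stands on one end of it on the left and on the other end on the right.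

The step drawn here, read from left to right, is a 1,3 shift of silicon from carbon to nitrogen in alpha-silyl nitriles.

One molecule goes in, one molecule comes out, and no hydrogen changes its place. What remains open is the path between the two structures, and we agree on two conventions before we walk along it. By bond order is meant the Wiberg bond order in the IAO basis. For the energies, here the level is B3LYP-D3(BJ)/def2-SVP in the gas phase, energies are told in electronic energy and a barrier is measured from the minimum at the reactant end of the path, save where something else is named. The path has a single stage.

We look at Si3 and its contacts to C8 and N4, and in the calculation at 26% of the stretch of the path in which the bonds change, the electronic energy at B3LYP-D3(BJ)/def2-SVP in the gas phase is 47.2 kcal/mol above the minimum at the reactant end of the path, with Si3-N4 at 2.45 Å (bond order 0.10), Si3-C8 at 2.19 Å (0.49).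

Where on the way does the transition state lie, judged by the bond orders of Si3-N4 and Si3-C8? The two forming and breaking bonds have made 48% of their change in bond order at the transition state, on average: by that measure (under 40% early, over 60% late) it is central; where it lies on the way, in per cent of the stretch, is another measure.

How high does the reaction have to climb to reach that saddle point? The calculation finds a barrier that comes to 53.4 kcal/mol above the minimum at the reactant end of the path, in electronic energy at B3LYP-D3(BJ)/def2-SVP in the gas phase, and beside it stands a barrier that comes to 50.4 kcal/mol above the minimum at the reactant end of the path, in electronic energy at ωB97M-V/def2-TZVP//B3LYP-D3(BJ)/def2-SVP in the gas phase.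

Back at Si3, the computed path tells us that at 74% of the stretch of the path in which the bonds change, the electronic energy at B3LYP-D3(BJ)/def2-SVP in the gas phase is 26.4 kcal/mol above the minimum at the reactant end of the path, with Si3-N4 at 1.85 Å (bond order 0.68), Si3-C8 at 2.97 Å (0.04).

The point at 74% of that stretch is not the path's end: its energy stands 18.5 kcal/mol above the minimum at the product end of the path. The step carries a 7.9 kcal/mol reaction energy between the minima at the two ends of the path, in electronic energy at B3LYP-D3(BJ)/def2-SVP in the gas phase.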